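`CC(=O)/[CH:5]=[N+:1](/C)[O-:8].C[C:6]#[C:9]C(F)(F)F`

Two bonds to make: C5-C6 and O8-C9, in `CC(=O)/[CH:5]=[N+:1](/C)[O-:8].C[C:6]#[C:9]C(F)(F)F>>CC(=O)[C@@H:5]1[N:1](C)[O:8][C:9](C(F)(F)F)=[C:6]1C`. As drawn, from left to right, this step is a 1,3-dipolar cycloaddition of a nitrone to an alkyne. The nitrone is the left-hand molecule. Its C5 carries one hydrogen and an acetyl group, and a double bond joins C5 to N1. N1 has a methyl group and the formal positive charge; O8, attached to N1, has the formal negative charge. The alkyne is the right-hand molecule, and its two ends differ: C6 carries a methyl group, C9 a trifluoromethyl group, and a triple bond joins the two. The pairing as drawn: C5 bonds to the methyl-bearing C6, and O8 bonds to the trifluoromethyl-bearing C9. C5-N1 drops to a single bond. C6-C9 drops to a double bond. New in the product is an uncharged five-membered ring of C5, C6, C9, O8 and N1. C5 is now a stereocentre, with its hydrogen, the acetyl group, N1 and C6 around it. Both barriers are electronic energies in the gas phase, counted from the complex of the two partners, on geometries from B3LYP-D3(BJ)/def2-SVP. 16.5 kcal/mol at B3LYP-D3(BJ)/def2-SVP, 17.3 kcal/mol at ωB97M-V/def2-TZVP: this step's barrier moves by +0.8 kcal/mol between the two. Computed alike, 55 steps of its class show a median move of +1.8 kcal/mol; eight of ten moves range from +0.7 kcal/mol to +3.2 kcal/mol: this step lies inside that span. For a next step computed alike expect the barrier at ωB97M-V/def2-TZVP within 1.4 kcal/mol of its barrier at B3LYP-D3(BJ)/def2-SVP plus the class's median: the sum lay that near in eight of ten or more of the steps counted. This step itself: 16.5 kcal/mol at B3LYP-D3(BJ)/def2-SVP against 17.3 kcal/mol at ωB97M-V/def2-TZVP, 0.8 kcal/mol apart; with the median added 18.3 kcal/mol, 1.0 kcal/mol apart: within the allowance; here the barrier at B3LYP-D3(BJ)/def2-SVP taken as it is lies nearer than the sum. This step is one of the 55 steps counted.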